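`Fc1ccc([C:4]2=[C:7](Cl)[C:3](=[O:5])[C:9](=[O:10])[O:1]2)cc1>>[O+:10]#[C-:9].Fc1ccc([C:4](=[O:1])[C:7](Cl)=[C:3]=[O:5])cc1`

`CC[C:4]1=[C:7](Cl)[C:3](=[O:5])[C:9](=[O:10])[O:1]1>>CC[C:4]([C:7](Cl)=[C:3]=[O:5])=[O:1].[C-:9]#[O+:10]`

As drawn, from left to right, either reaction is a loss of carbon monoxide from a furan-2,3-dione to an alpha-oxoketene.

Same in both: the ring and everything on it, apart from one group. Each reactant is a five-membered ring of one oxygen and four carbons. Going round it: O1, C9, C3, C7, C4, and back to O1. C9 carries O10 and C3 carries O5, both as carbonyls, and the two carbonyl carbons are bonded to each other. C7 carries the chlorine, and C7-C4 is the ring's drawn double bond.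

Two bonds break, the same pair in both reactions: O1-C9 and C9-C3. C9 leaves with O10 as carbon monoxide, and no new bond joins atoms that were apart. O1-C4 rises to a double bond. C3-C7 rises to a double bond. C7-C4 drops to a single bond. C9-O10 rises to a triple bond.

The one changed group sits on C4. In the 4-fluorophenyl member it is a benzene ring with fluorine para to the bond to C4; in the ethyl member it is a two-carbon chain. C4 is in neither breaking bond, but it is next to O1, which loses its bond to C9.

The product beside carbon monoxide is an open chain: C4 is now a ketone carbon bearing the changed group, and it is joined through the chlorine-bearing C7 to the ketene carbon C3, which keeps O5.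

Each structure is the one optimised at B3LYP-D3(BJ)/def2-SVP, whatever the level of its energy; two barriers that lie 1.0 kcal/mol or less apart count as too close to call; the kind of energy and the medium stay the same throughout: electronic energy, in the gas phase; the zero of both barriers is the reactant at its lowest located minimum.

At B3LYP-D3(BJ)/def2-SVP the barrier is 35.4 kcal/mol for the 4-fluorophenyl member and 30.9 kcal/mol for the ethyl member; the ethyl member's is the lower by 4.5 kcal/mol.

The 4-fluorophenyl member comes to a barrier of 33.0 kcal/mol at ωB97M-V/def2-TZVP, the ethyl member to one of 31.0 kcal/mol: the ethyl member has the lower one, by 2.0 kcal/mol.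

The barriers move by -2.4 kcal/mol for the 4-fluorophenyl member and by +0.1 kcal/mol for the ethyl member between B3LYP-D3(BJ)/def2-SVP and ωB97M-V/def2-TZVP; the ethyl member's barrier less the 4-fluorophenyl member's makes a gap of -4.5 kcal/mol before the change and of -2.0 kcal/mol after, a move of 2.5 kcal/mol.

With 345 pairs of 238 reactions of this class counted, a barrier's move has a median size of 0.7 kcal/mol, a gap's move one of 0.5 kcal/mol, and eight of ten gaps move by no more than 1.9 kcal/mol; the order that is called at B3LYP-D3(BJ)/def2-SVP, in 196 pairs, stands at ωB97M-V/def2-TZVP in 171, is turned round in 2 and is too close to call in 23; this pair is one of those counted.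

When a further pair of the class is taken up, the gap at B3LYP-D3(BJ)/def2-SVP stands for the gap at ωB97M-V/def2-TZVP, give or take 1.9 kcal/mol in eight cases of ten; a barrier by itself moves by 0.7 kcal/mol in the median, more than a gap (0.5 kcal/mol) but less than twice as far; what is counted is how the change of level carries through a pair, not the error of either level.

Here the gap moves by 2.5 kcal/mol and so lies beyond the 1.9 kcal/mol that eight of ten keep; the order of the two holds, with the ethyl member the lower at B3LYP-D3(BJ)/def2-SVP as at ωB97M-V/def2-TZVP.

How often such an estimate holds was counted on some computed cases of the class; for further cases it may hold less often.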